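I start with the bonds, and I read them off `Clc1ccc([C:7]#[N+:2][S-:9])cc1.C/[CH:6]=[CH:5]\C=O>>C[C@@H:6]1[S:9][N:2]=[C:7](c2ccc(Cl)cc2)[C@@H:5]1C=O`. C7-C5 forms. S9-C6 forms. C7-N2 drops to a double bond. C5-C6 drops to a single bond. That is my whole list of changes.

As drawn, from left to right, this step is a 1,3-dipolar cycloaddition of a nitrile sulfide to an alkene.

Partner A is `[S-:9][N+:2]#[C:7]c1ccc(Cl)cc1`, which bears N2, C7 and S9, and partner B is `C/[CH:6]=[CH:5]\C=O`, which bears C5 and C6. Which end of partner B meets which end of partner A? The labels settle that. C7 meets C5, and S9 meets C6. Now the neighbours. C7 carries the chlorophenyl ring. C5 carries the aldehyde group. C6 carries the methyl group. The product is a five-membered ring holding one sulfur and one nitrogen.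

Do I need an intermediate on the way there? The path has a single stage. So I go straight to the saddle point. What does it look like? The optimised structure has C7-C5 at 2.33 Å and S9-C6 at 2.52 Å at the transition state, and it has a single imaginary frequency of 334i cm-1. How do the two new bonds share that motion? Of the stretching of the two forming bonds in the imaginary mode, C7-C5 makes up 66%. And where do those distances end up? The path closes with a C7-C5 distance of 1.54 Å at the product end of the path and an S9-C6 distance of 1.86 Å.

How far have the bonds come? The bond orders are of Wiberg's kind, in the IAO basis and the charges are IAO charges, at B3LYP-D3(BJ)/def2-SVP. For the new bonds I write down C7-C5 with a bond order of 0.26 at the transition state and S9-C6 with a bond order of 0.35. The two drawn multiple bonds stand at C7-N2 with a bond order of 2.13 and C5-C6 with a bond order of 1.48. The two forming bonds have made 32% of their change in bond order on average. I can place the saddle point now: this is an early transition state.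

Now I need energies. Energies are given in free energy (low modes after Grimme, 1 atm) at ωB97X-D/def2-TZVP//B3LYP-D3(BJ)/def2-SVP in the gas phase, unless something else is named, and a barrier is counted from the complex of the two partners.

Which partner gives electrons? Partner A has given up 0.10 e of charge at the transition state, and partner B has taken up 0.10 e of charge at the transition state. I check the orbitals next. The gap from the HOMO of partner B to the LUMO of partner A at B3LYP-D3(BJ)/def2-SVP, 4.7 eV, is larger than the gap from the HOMO of partner A to the LUMO of partner B at B3LYP-D3(BJ)/def2-SVP, 4.1 eV.

What does it cost to bend each partner into shape, and what comes back once they interact? The 15.9 kcal/mol of electronic energy to distort partner A, the 9.1 kcal/mol of electronic energy to distort partner B and the electronic interaction energy of -22.7 kcal/mol between them add up to the barrier of 2.3 kcal/mol in electronic energy above the separated molecules at B3LYP-D3(BJ)/def2-SVP in the gas phase.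

How high is the climb from the complex? The calculation gives a 17.7 kcal/mol barrier in free energy (low modes after Grimme, 1 atm) above the complex of the two partners at ωB97X-D/def2-TZVP//B3LYP-D3(BJ)/def2-SVP in the gas phase. Where does the step end? I finish with a reaction energy of -32.0 kcal/mol in free energy (low modes after Grimme, 1 atm) between the minima at the two ends of the path at ωB97X-D/def2-TZVP//B3LYP-D3(BJ)/def2-SVP in the gas phase.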